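Cyclobutyl member: `CO[C:2]1=[C:7](C2CCC2)[CH2:3][S:5](=O)(=O)[CH2:9]1>>CO[C:2]([C:7](C1CCC1)=[CH2:3])=[CH2:9].O=[S:5]=O`

Isopropoxy member: `CO[C:2]1=[C:7](OC(C)C)[CH2:3][S:5](=O)(=O)[CH2:9]1>>CO[C:2]([C:7](OC(C)C)=[CH2:3])=[CH2:9].O=[S:5]=O`

One class holds both reactions shown: taken from left to right as drawn, either one is a cheletropic loss of sulfur dioxide from a 3-sulfolene to a diene.

Same in both members: the left-hand side is one molecule, a five-membered ring running C2, C7, C3, S5, C9 and back to C2, with C7-C2 drawn double. A methoxy group sits on C2, and S5 carries two oxygens, each drawn double. The right-hand side is two molecules: an open-chain diene and sulfur dioxide, which is S5 with those two oxygens. Between the two sides, C3-S5 breaks and C9-S5 breaks, which opens the ring and leaves S5 bonded to its two oxygens alone. C3-C7 rises to a double bond, and so does C2-C9, giving the right-hand side two carbon-carbon double bonds that the left-hand side lacks. C7-C2 drops to a single bond. C3 and C9, the ring methylene carbons bonded to sulfur on the left, are the methylene ends of the diene on the right.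

The one changed group is on C7. The cyclobutyl member has a cyclobutyl group there, bonded through a ring carbon; the isopropoxy member has an isopropoxy group, bonded through its oxygen. On each side of each reaction the group stands on C7, itself an atom whose bonds change, next to C3 and C2. On the left-hand side it is two bonds from S5.

Neither the kind of energy nor the level changes: each number is an electronic reaction energy at B3LYP-D3(BJ)/def2-SVP; the same structures, those optimised in the gas phase, are used in both media; either member's reaction energy is a difference between the separate, relaxed molecules of the two sides: right-hand side less left-hand side; lower means more negative or less positive, and a lower member is named only where the two differ by more than 1.0 kcal/mol.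

For the reaction energy in the gas phase the calculation returns 5.6 kcal/mol for the cyclobutyl member and 2.4 kcal/mol for the isopropoxy member: a difference of 3.2 kcal/mol, and the isopropoxy member lies lower.

In a conductor-like polarizable continuum model of acetonitrile the reaction energy of the cyclobutyl member is 9.3 kcal/mol and that of the isopropoxy member 4.8 kcal/mol, so that the isopropoxy member lies 4.5 kcal/mol lower.

The difference, the isopropoxy member's reaction energy less the cyclobutyl member's, is itself a reaction energy: that of a formal exchange, the isopropoxy member's reaction run forwards and the cyclobutyl member's run backwards.

The shifts from the gas phase to the conductor-like model of acetonitrile are +3.7 kcal/mol (the cyclobutyl member) and +2.4 kcal/mol (the isopropoxy member); the difference was -3.2 kcal/mol and becomes -4.5 kcal/mol: a change of 1.3 kcal/mol.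

For this class the count runs over 365 pairs, which draw on 285 reactions: a reaction energy shifts by 3.2 kcal/mol in the median, a difference by 0.5 kcal/mol (sizes only); eight in ten differences change by 0.9 kcal/mol at most; for the 269 pairs that can be ranked in the gas phase, the ranking in the conductor-like model of acetonitrile is the same in 258, reversed in none and too close to call in 11; this pair was itself counted.

On a further pair from this class, the difference in the conductor-like model of acetonitrile can be put equal to the one in the gas phase, a rule that is off by 0.9 kcal/mol or less eight times out of ten; in 258 of the 269 ranked pairs the lower member stays the same; single reaction energies are shifted at least twice as much, 3.2 kcal/mol against 0.5 kcal/mol in the median; whether the continuum model is right in itself, these counts do not say.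

Carried over unchanged, this pair's difference would be off by 1.3 kcal/mol, outside the 0.9 kcal/mol allowed; in the gas phase as in the conductor-like model of acetonitrile, the lower reaction energy belongs to the isopropoxy member.

How often such an estimate holds was counted on some computed cases of the class; for further cases it may hold less often.

On the same geometries the more reliable ωB97M-V/def2-TZVP gives gas-phase reaction energies of +14.7 kcal/mol for the cyclobutyl member and +11.2 kcal/mol for the isopropoxy member.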